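Which bonds change in `C(OC([C@@H](N[C@H](C(=O)N1[C@@H](SC(=N1)C(C)(C)C)[C:6](=O)[O-:3])C)CCC)=O)C.[CH3:8][Br:7]>>C(=O)([C@H](CCC)N[C@H](C(=O)N1N=C(S[C@H]1[C:6]([O:3][CH3:8])=O)C(C)(C)C)C)OCC.[Br-:7]`, and how high is the barrier to that change?

In the substrate, O3 is an oxygen of the carboxylate on C6. C6 stands on a ring carbon that also bears the ring sulfur and a ring nitrogen, and that nitrogen carries an acyl group. In the bromomethane, C8 is a methyl carbon bonded to Br7. One bond forms, O3-C8, and one breaks, C8-Br7.

The step is a displacement of halide from an alkyl halide by a carboxylate.

The forecaster judged the carboxylate a delocalised and fairly weak nucleophile, so a barrier should remain. The forecaster argued that the ring sulfur and the acylated nitrogen would reduce the basicity of the carboxylate slightly. The forecaster thought the amine hydrogen could fold back onto the carboxylate. Both effects should stabilise the reactants and should raise the barrier somewhat, since charge would move away from O3. The step should release energy because bromide should carry negative charge better than a bare carboxylate. The forecaster concluded that the transition state would be moderately early. C8-Br7 should be stretched and O3-C8 should remain long.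

For the two bonds, the computation finds C8-Br7 at 1.97 Å at the reactant end of the path and O3-C8 at 1.44 Å at the product end. The optimised saddle point shows 2.02 Å for O3-C8 and 2.38 Å for C8-Br7 at the transition state. The forecast of 2.02 Å for O3-C8 turned out right to the printed digit. As for the carbon-bromine bond, the forecast of 2.32 Å for C8-Br7 ended up 0.06 Å too short. The geometry at the methyl carbon has an angle O3-C8-Br7 of 172° at the saddle point.

GFN2-xTB supplied charges and Wiberg bond orders. The same structure carries O3-C8 with a bond order of 0.30 in the transition structure, C8-Br7 with a bond order of 0.59 and C6-O3 with a bond order of 1.41.

Which partner gives electrons? The substrate has given up charge at the transition state, and the bromomethane has taken up charge at the transition state.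

What remains is the height of the step. Behind the structures and energies stands the neural network potential OrbMol v2. The zero is the two partners' complex, in gas-phase electronic energy, if nothing else is said. The computation gives a barrier of 12.7 kcal/mol. The blind forecast of 15.0 kcal/mol for the barrier was 2.3 kcal/mol too high. A single initial conformer underlies the barrier. The potential approximates ωB97M-V in def2-TZVPD.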